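Notes on this cycloaddition, `C[N+:2](=[NH:6])[NH-:4].[CH:9]#[CH:3]>>C[N:2]1[NH:6][CH:9]=[CH:3][NH:4]1`. Start with the drawn structures. In `C[N+:2](=[NH:6])[NH-:4]` the methyl group sits on the central N2, which carries the formal positive charge. The end atoms N6 and N4 each bear one hydrogen, and N4 has the formal negative charge. In `[CH:9]#[CH:3]` the atoms C9 and C3 carry hydrogen and nothing else. Two bonds form, N6-C9 and N4-C3, and N6-N2 drops to a single bond. C9-C3 is drawn triple on the left and double on the right. The product `CN1NC=CN1` is a ring of five atoms.

The forecaster reasoned that the dipole would have a high occupied orbital spread over its two end nitrogens. It reasoned that the empty orbital of the alkyne would lie fairly high, so that the frontier interaction would be no special help. The forecaster also thought the methyl group on N2 would raise that occupied orbital slightly. The forecaster judged that distortion would cost little, since the alkyne should bend easily and the dipole should already be bent at N2. For the reaction energy, the forecaster reasoned that two new carbon-nitrogen sigma bonds would be paid for by one alkyne pi bond and the delocalisation of the dipole. It thought the lone pairs beside the ring double bond would add some stabilisation. Repulsion between lone pairs on adjacent nitrogens should temper that, and the step should still run downhill.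

Now the convention: barriers are counted from the separated molecules; unless something else is named they are given in electronic energy, in the gas phase, at ωB97M-V/def2-TZVP//B3LYP-D3(BJ)/def2-SVP. The calculation finds a barrier in electronic energy above the separated molecules at ωB97M-V/def2-TZVP//B3LYP-D3(BJ)/def2-SVP in the gas phase that comes to 15.1 kcal/mol. On the height of this climb, the blind forecast of 13.0 kcal/mol for the barrier in electronic energy above the separated molecules at ωB97M-V/def2-TZVP//B3LYP-D3(BJ)/def2-SVP in the gas phase came out 2.1 kcal/mol too low. Over the whole step there is a -51.2 kcal/mol reaction energy in electronic energy between the separate, relaxed molecules of the two sides at ωB97M-V/def2-TZVP//B3LYP-D3(BJ)/def2-SVP in the gas phase. The blind forecast of -46.0 kcal/mol for the reaction energy in electronic energy between the separate, relaxed molecules of the two sides at ωB97M-V/def2-TZVP//B3LYP-D3(BJ)/def2-SVP in the gas phase came out 5.2 kcal/mol too high.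

Same saddle point, other kinds of energy. Next in line comes a barrier in electronic energy with zero-point energy above the separated molecules at ωB97M-V/def2-TZVP//B3LYP-D3(BJ)/def2-SVP in the gas phase that comes to 16.6 kcal/mol. The enthalpy of activation is the heat content of the transition state minus that of the starting molecules, with zero-point and thermal energy counted in. For this step that means a barrier in enthalpy above the separated molecules at ωB97M-V/def2-TZVP//B3LYP-D3(BJ)/def2-SVP in the gas phase that comes to 15.4 kcal/mol. Free energy brings a barrier in free energy (harmonic, 1 atm) above the separated molecules at ωB97M-V/def2-TZVP//B3LYP-D3(BJ)/def2-SVP in the gas phase that comes to 27.5 kcal/mol. The low modes get their own treatment in a barrier in free energy (low modes after Grimme, 1 atm) above the separated molecules at ωB97M-V/def2-TZVP//B3LYP-D3(BJ)/def2-SVP in the gas phase that comes to 26.9 kcal/mol. The standard state enters with a barrier in free energy (harmonic, 1 M) above the separated molecules at ωB97M-V/def2-TZVP//B3LYP-D3(BJ)/def2-SVP in the gas phase that comes to 25.6 kcal/mol.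

Where does the count begin? The reactant end of the path is the complex of the two partners, and from that minimum the calculation has a barrier in electronic energy above the complex of the two partners at ωB97M-V/def2-TZVP//B3LYP-D3(BJ)/def2-SVP in the gas phase that comes to 17.6 kcal/mol.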